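In `c1ccc([CH:7]=[N+:6]=[N-:8])cc1` the diazo carbon C7 carries a phenyl group, and in `O=S(=O)(c1ccccc1)[CH:7]=[N+:6]=[N-:8]` the same carbon carries a phenylsulfonyl group. N6 and N8 complete the diazo unit in both molecules, with N8 at its end. Both diazo compounds meet the alkyne `FC(F)(F)[C:9]#[CH:2]`, whose C9 bears the trifluoromethyl group and whose C2 bears a hydrogen. The reaction of the phenyl member is drawn as `c1ccc([CH:7]=[N+:6]=[N-:8])cc1.FC(F)(F)[C:9]#[CH:2]>>FC(F)(F)[C:9]1=[CH:2][N:8]=[N:6][C@@H:7]1c1ccccc1`, and that of the phenylsulfonyl member as `O=S(=O)(c1ccccc1)[CH:7]=[N+:6]=[N-:8].FC(F)(F)[C:9]#[CH:2]>>O=S(=O)(c1ccccc1)[C@H:7]1[N:6]=[N:8][CH:2]=[C:9]1C(F)(F)F`. In each, C7-C9 and N8-C2 form and a five-membered ring closes. As drawn, C7-N6 drops to a single bond and the triple bond C9-C2 drops to a double bond. The one change stands directly on C7, an atom that gains a bond.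

The forecaster reasoned that the trifluoromethyl group would leave the alkyne electron-poor. It argued that the diazo compound should then supply electron density to the alkyne. A phenyl group was expected to help that donation. A phenylsulfonyl group was expected to pull density away from C7. The forecaster judged that pairing an electron-poor diazo compound with an electron-poor alkyne would raise the barrier. The forecaster expected the lower barrier for the phenyl member, and it also guessed a definite size for the gap.

What follows is electronic energy at ωB97M-V/def2-TZVP on geometries from B3LYP-D3(BJ)/def2-SVP in the gas phase wherever nothing else is named, with each barrier counted from the separated molecules. On the order of the two barriers, the blind forecast that the phenyl member would have the lower barrier holds: the barrier in electronic energy above the separated molecules at ωB97M-V/def2-TZVP//B3LYP-D3(BJ)/def2-SVP in the gas phase for the phenylsulfonyl member, 15.7 kcal/mol, is higher than that for the phenyl member, 10.2 kcal/mol. The blind forecast of 3.0 kcal/mol for the gap by which the phenyl member would lie below the other, both barriers taken in electronic energy above the separated molecules at ωB97M-V/def2-TZVP//B3LYP-D3(BJ)/def2-SVP in the gas phase, came out 2.5 kcal/mol too small. In the calculation, the barrier in electronic energy above the separated molecules at ωB97M-V/def2-TZVP//B3LYP-D3(BJ)/def2-SVP in the gas phase of the phenylsulfonyl member lies 5.5 kcal/mol above that of the phenyl member.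

Now the transition state, where the reacting atoms form a ring of five atoms in both members. For the bonds and atoms taken up here, by bond order is meant the Wiberg bond order in the IAO basis, by charge the IAO charge, at B3LYP-D3(BJ)/def2-SVP. The transition state is early in both members. The new bond at the changed carbon is C7-C9, and the other new bond is N8-C2. One comparison covers both bonds and the alkyne carbons: the two members are about the same in the share of its change in bond order that C7-C9 has made, the share of its change in bond order that N8-C2 has made, the charge on C9 and the charge on C2, all at the transition state. Within the phenyl member, C7-C9 and N8-C2 are about equally far along at the transition state of the phenyl member.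

The diazo unit comes next, beginning at the atom that carries the changed group, where the charge on C7 at the transition state of the phenyl member, -0.12 e, is more positive than that at the transition state of the phenylsulfonyl member, -0.36 e. At the terminal nitrogen of the same unit, the charge on N8 at the transition state of the phenylsulfonyl member, -0.04 e, is more positive than that at the transition state of the phenyl member, -0.08 e.

The step ends in the five-membered ring, and for that end of the path the reaction energy in electronic energy between the separate, relaxed molecules of the two sides at ωB97M-V/def2-TZVP//B3LYP-D3(BJ)/def2-SVP in the gas phase for the phenyl member, -57.7 kcal/mol, and that for the phenylsulfonyl member, -56.9 kcal/mol, are about the same. For the method that supplied the geometries, the barrier in electronic energy above the separated molecules at B3LYP-D3(BJ)/def2-SVP in the gas phase for the phenyl member, 6.4 kcal/mol, is lower than that for the phenylsulfonyl member, 9.2 kcal/mol.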